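Which bonds have to be made and broken in `N#C/[CH:4]=[CH:7]\[CH:5]=[CH2:2].N#C[C:8]#[C:1]C#N>>N#C[C@@H:4]1[CH:7]=[CH:5][CH2:2][C:8](C#N)=[C:1]1C#N`, and what barrier does the calculation give for this step?

Two new carbon-carbon bonds have to be made, C2-C8 and C4-C1, and no bond has to break outright. The step drawn here, read from left to right, is a Diels-Alder reaction with an alkyne as the dienophile. The diene is `N#C/[CH:4]=[CH:7]\[CH:5]=[CH2:2]`, a chain of four carbon atoms running C4, C7, C5, C2, with one double bond between C4 and C7 and another between C5 and C2, joined by the single bond C5-C7. C2 is an open methylene end with two hydrogens. C5 and C7 bear one hydrogen each. C4 bears one hydrogen and a cyano group, and that cyano group stands cis to C5 across the double bond between C4 and C7. The dienophile is `N#C[C:8]#[C:1]C#N`, in which C8 and C1 share a triple bond and each bears one cyano group. The two alkyne carbons carry the same group, so pairing C2 with C8 or with C1 gives one and the same constitution. In the same step, C5-C7 rises to a double bond, C2-C5 and C7-C4 each drop to a single bond, and C8-C1 drops to a double bond. The product is `N#C[C:8]1=[C:1](C#N)[C@H:4](C#N)[CH:7]=[CH:5][CH2:2]1`, a six-membered ring closed by the new bonds C2-C8 and C4-C1. In it, C2 is a ring methylene, C4 is a stereocentre that keeps its hydrogen and its cyano group, and C8 and C1 each bear a cyano group on the new ring double bond.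

Barriers from the separated molecules, in electronic energy, in the gas phase, on geometries optimised at B3LYP-D3(BJ)/def2-SVP. This step's barrier is 22.1 kcal/mol at M06-2X/def2-TZVP and 22.1 kcal/mol at ωB97M-V/def2-TZVP: it moves by 0.0 kcal/mol. Its class, 78 steps computed alike, has a median of +0.1 kcal/mol for that change, with eight of ten from -0.5 kcal/mol to +0.7 kcal/mol: this step lies inside that span. Between M06-2X/def2-TZVP and ωB97M-V/def2-TZVP the class's median move is small, +0.1 kcal/mol: on a next step of this class computed alike it is the allowance that counts: 0.6 kcal/mol around the barrier at M06-2X/def2-TZVP with the median added, as in eight of ten or more of these steps. For this step too the sum came within the allowance: 22.2 kcal/mol, 0.1 kcal/mol from its barrier at ωB97M-V/def2-TZVP; with nothing added the two barriers lie 0.0 kcal/mol apart; this step is itself among the 78 steps counted.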